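`[F:9][C:1][F:5].CC[C:4]#[C:7]c1cccc([N+](=O)[O-])c1`

Bonds to make: C1-C4 and C1-C7, in `[F:9][C:1][F:5].CC[C:4]#[C:7]c1cccc([N+](=O)[O-])c1>>CC[C:4]1=[C:7](c2cccc([N+](=O)[O-])c2)[C@:1]1([F:9])[F:5]`. Nothing is drawn as breaking. C1 is the carbene carbon: on the left it has two bonds, to F9 and F5, and on the right four, to F9, F5, C4 and C7. The carbene brings three atoms, C1, F9 and F5. C4 and C7 are the alkyne carbons. C4 carries the ethyl group, and C7 carries the nitrophenyl ring, with the nitro group meta to the alkyne. C4 keeps the ethyl group and C7 keeps the ring on the right-hand side as well. C4-C7 is drawn triple on the left and double on the right. The right-hand side holds a three-membered ring with two fluorines on its saturated carbon. Every atom on the left is still there on the right: the step is a plain joining of the two molecules, with nothing lost. Formal charges stand only on the nitro group, the same on both sides.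

The step drawn here, read from left to right, is an addition of a singlet carbene to an alkyne (a cyclopropene forms).

Before any energy, the bookkeeping for these notes: energies are given in electronic energy at B3LYP-D3(BJ)/def2-SVP in the gas phase, unless something else is named, and a barrier is counted from the complex of the two partners. One more convention: by bond order is meant the Wiberg bond order in the IAO basis. The path has a single stage.

How far is C1 from C4 and from C7 at a point on the climb? 24% into the stretch of the path in which the bonds change, the electronic energy at B3LYP-D3(BJ)/def2-SVP in the gas phase stands at 5.5 kcal/mol above the complex of the two partners; C1-C4 is 2.65 Å long (bond order 0.13), C1-C7 is 2.33 Å long (0.16).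

Where does the transition state lie? The transition state lies at 42% of the stretch of the path in which the bonds change.

How high does it stand? The climb comes out as a barrier of 7.2 kcal/mol in electronic energy above the complex of the two partners at B3LYP-D3(BJ)/def2-SVP in the gas phase. Right beside it stands a barrier of 11.3 kcal/mol in electronic energy above the complex of the two partners at ωB97M-V/def2-TZVP//B3LYP-D3(BJ)/def2-SVP in the gas phase.

How early or late is this transition state, judged by bond order? The two forming bonds have made 32% of their change in bond order at the transition state, on average: by that measure (under 40% early, over 60% late) it is early; where it lies on the way, in per cent of the stretch, is another measure.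

And how do C1-C4 and C1-C7 read on the other side of the barrier, with C1 still the atom to watch? 73% into the stretch of the path in which the bonds change, the electronic energy at B3LYP-D3(BJ)/def2-SVP in the gas phase stands at 3.4 kcal/mol below the complex of the two partners; C1-C4 is 2.11 Å long (bond order 0.65), C1-C7 is 1.50 Å long (0.95). Note that at 73% of that stretch the path is not yet at its end: the energy there lies 47.2 kcal/mol above the minimum at the product end of the path. The drawn step has a -50.6 kcal/mol reaction energy in electronic energy between the minima at the two ends of the path at B3LYP-D3(BJ)/def2-SVP in the gas phase.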